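Which way round does nitrous oxide close its ring onto this alkyne with a chlorobenzyl group, and how high is the barrier each way?

Good question, and we can start with nothing but the drawings. The three-atom partner is `[N-:4]=[N+:3]=[O:1]`: O1 sits at one end, N4 at the other, N3 stands between them, and neither end carries any group at all. The other partner is `Clc1ccccc1C[C:6]#[CH:8]`. Its triple bond runs from C6 to C8. C8 bears only a hydrogen. C6 bears a methylene group, and that methylene leads on to a benzene ring with a chlorine on the neighbouring ring carbon. The two ends of the three-atom partner must therefore meet two alkyne carbons that are plainly different, and that gives a fork.

Take the two branches in turn. One branch is the substituted carbon at oxygen path, drawn as `[N-:4]=[N+:3]=[O:1].Clc1ccccc1C[C:6]#[CH:8]>>Clc1ccccc1C[c:6]1[o:1][n:3][n:4][cH:8]1`. Here O1-C6 and N4-C8 form, and the ring that closes holds O1, N3, N4, C8 and C6: the product is `Clc1ccccc1Cc1cnno1`. The other branch is the substituted carbon at nitrogen path, drawn as `[N-:4]=[N+:3]=[O:1].Clc1ccccc1C[C:6]#[CH:8]>>Clc1ccccc1C[c:6]1[n:4][n:3][o:1][cH:8]1`. Here O1-C8 and N4-C6 form, and the product is `Clc1ccccc1C[c:6]1[cH:8][o:1][n:3][n:4]1`. Each product is a five-membered ring built from the same atoms, and the two differ only in whether the carbon bearing the methylene is bonded to O1 or to N4.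

What would one guess from the structures alone? The forecaster reasoned that the filled orbital of the alkyne and the empty orbital of the dipole would be the decisive pair. It reasoned that the filled orbital would lean toward C8 and that the empty orbital would lean toward N4. The forecaster argued that matching those two would pair N4 with C8 and leave O1 to bond to C6. The forecaster expected that the substituted carbon at oxygen path would have the lower barrier.

Now to the calculation: unless the sentence names something else, read every energy as electronic energy at ωB97M-V/def2-TZVP on geometries from B3LYP-D3(BJ)/def2-SVP in the gas phase and every barrier as measured from the separated molecules. On the two barriers, the blind forecast that the substituted carbon at oxygen path would have the lower barrier does not hold: the barrier in electronic energy above the separated molecules at ωB97M-V/def2-TZVP//B3LYP-D3(BJ)/def2-SVP in the gas phase on the substituted carbon at oxygen path, 28.6 kcal/mol, and that on the substituted carbon at nitrogen path, 29.2 kcal/mol, are about the same.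

Let us walk each path up to its saddle point. In both, the reacting atoms form a ring of five atoms at the transition state. Start with the optimised structure that closes O1 onto C6: it has O1-C6 at 2.17 Å and N4-C8 at 2.02 Å at the transition state of the substituted carbon at oxygen path. The rival structure has O1-C8 at 2.12 Å and N4-C6 at 2.05 Å at the transition state of the substituted carbon at nitrogen path. Before we weigh how far the bonds have come, here is a convention for what follows: by bond order is meant the Wiberg bond order in the IAO basis, by charge the IAO charge, at B3LYP-D3(BJ)/def2-SVP. On position along the path, the transition state is early in both paths.

Set the two barriers beside each other once more: the barrier in electronic energy above the separated molecules at ωB97M-V/def2-TZVP//B3LYP-D3(BJ)/def2-SVP in the gas phase of the substituted carbon at nitrogen path and that of the substituted carbon at oxygen path lie 0.6 kcal/mol apart, which counts as about the same. The substituted carbon at oxygen path and the substituted carbon at nitrogen path lie too close to name a winner.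

What about the charges at the reacting atoms? At the nitrogen end, the charge on N4 at the transition state of the substituted carbon at oxygen path, -0.14 e, and that at the transition state of the substituted carbon at nitrogen path, -0.16 e, are about the same. The oxygen end shows -0.29 e on O1 at the transition state of the substituted carbon at oxygen path, and its counterpart on the rival path shows -0.27 e on O1 at the transition state of the substituted carbon at nitrogen path. The alkyne carbons on the oxygen-bound path show 0.03 e on C6 at the transition state of the substituted carbon at oxygen path and -0.21 e on C8. Their counterparts on the rival path show -0.01 e on C6 at the transition state of the substituted carbon at nitrogen path and -0.16 e on C8.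

Beyond the saddle points lie the two rings. In the calculation, the reaction energy in electronic energy between the separate, relaxed molecules of the two sides at ωB97M-V/def2-TZVP//B3LYP-D3(BJ)/def2-SVP in the gas phase on the substituted carbon at nitrogen path, -45.3 kcal/mol, is higher than that on the substituted carbon at oxygen path, -46.8 kcal/mol. One last pair of barriers is worth reading beside the pair you have seen: the barrier in electronic energy above the separated molecules at B3LYP-D3(BJ)/def2-SVP in the gas phase on the substituted carbon at oxygen path, 23.1 kcal/mol, and that on the substituted carbon at nitrogen path, 23.9 kcal/mol, are about the same.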